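`c1ccc([N+:9](=[CH2:3])[O-:5])cc1.FC(F)(F)[CH:2]=[CH2:4]`

As drawn, the nitrone `[CH2:3]=[N+:9]([O-:5])c1ccccc1` has a phenyl group on its middle atom, N9, and its two ends are the oxygen O5 and the methylene carbon C3. The alkene partner has a bare methylene end, C4, and a substituted end, C2. In one reaction that partner is `[CH2:4]=[CH:2]C(F)(F)F`, with a trifluoromethyl group on C2; in the other it is `[CH2:4]=[CH:2]C`, with a methyl group on C2. The trifluoromethyl reaction is written `c1ccc([N+:9](=[CH2:3])[O-:5])cc1.FC(F)(F)[CH:2]=[CH2:4]>>FC(F)(F)[C@@H:2]1[O:5][N:9](c2ccccc2)[CH2:3][CH2:4]1`, and the methyl reaction is written `c1ccc([N+:9](=[CH2:3])[O-:5])cc1.C[CH:2]=[CH2:4]>>C[C@@H:2]1[O:5][N:9](c2ccccc2)[CH2:3][CH2:4]1`. C3-C4 forms and O5-C2 forms. The product is a ring of five atoms, `FC(F)(F)[C@H:2]1[CH2:4][CH2:3][N:9](c2ccccc2)[O:5]1` in one case and `C[C@H:2]1[CH2:4][CH2:3][N:9](c2ccccc2)[O:5]1` in the other. The one change between the two sits directly on C2, a carbon that takes on a new bond to O5. The nitrone is identical in both.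

A chemist looking at these drawings would ask what that group does to the alkene. The forecaster reasoned that electrons would flow from the nitrone into the empty orbital of the alkene. A methyl group should raise that orbital and make the alkene a poorer acceptor. A trifluoromethyl group should pull electrons strongly through the bonds and lower that orbital. The forecaster took C2, with that group on it, to be the end short of electrons and so expected it to attract O5, but that premise is probably mistaken, as a trifluoromethyl group usually makes the far carbon, C4, the electron-poor end. The forecaster concluded that the trifluoromethyl member would have the lower barrier, and it guessed a size for the gap as well.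

What follows is electronic energy at ωB97M-V/def2-TZVP on geometries from B3LYP-D3(BJ)/def2-SVP in the gas phase, with each barrier counted from the separated molecules, wherever nothing else is named. The members are compared by their endo transition states, and the exo ones are left out. On the direction of the effect: the blind forecast that the trifluoromethyl member would have the lower barrier holds: the barrier in electronic energy above the separated molecules at ωB97M-V/def2-TZVP//B3LYP-D3(BJ)/def2-SVP in the gas phase for the methyl member, 10.4 kcal/mol, is higher than that for the trifluoromethyl member, 7.9 kcal/mol. The blind forecast of 3.0 kcal/mol for the gap by which the trifluoromethyl member would lie below the other, both barriers taken in electronic energy above the separated molecules at ωB97M-V/def2-TZVP//B3LYP-D3(BJ)/def2-SVP in the gas phase, came out 0.5 kcal/mol too large, which counts as a hit. Set side by side, the barrier in electronic energy above the separated molecules at ωB97M-V/def2-TZVP//B3LYP-D3(BJ)/def2-SVP in the gas phase of the trifluoromethyl member lies 2.5 kcal/mol below that of the methyl member.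

The next thing to inspect at each transition state is the bond on the changed carbon, O5-C2. O5-C2 at the transition state of the trifluoromethyl member, 2.21 Å, is shorter than that bond at the transition state of the methyl member, 2.25 Å. Then the bond at the methylene end of the alkene, C3-C4, comes up. C3-C4 at the transition state of the trifluoromethyl member, 2.15 Å, is shorter than that bond at the transition state of the methyl member, 2.19 Å. Bond orders are Wiberg bond orders in the IAO basis, at B3LYP-D3(BJ)/def2-SVP. Turning to how far those bonds have come, the two members are about the same in the mean share of their change in bond order that the two forming bonds have made and the synchronicity, all at the transition state. As for the place on the path, the transition state is early in both members.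

The end of the step is the ring itself. The reaction energy in electronic energy between the separate, relaxed molecules of the two sides at ωB97M-V/def2-TZVP//B3LYP-D3(BJ)/def2-SVP in the gas phase for the methyl member, -40.5 kcal/mol, is lower than that for the trifluoromethyl member, -39.3 kcal/mol. For comparison, the barrier in electronic energy above the separated molecules at B3LYP-D3(BJ)/def2-SVP in the gas phase for the trifluoromethyl member, 0.8 kcal/mol, is lower than that for the methyl member, 4.5 kcal/mol.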